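Notes for later, straight from the drawing. Bromine and a hydrogen sit on the end carbon of `BrC=[C:8]=[O:2]`, and that end carbon is bonded directly to C8, the central carbon of this molecule. O2 is its oxygen, doubly bonded to C8. The molecule is bromoketene. In `C[C:9](F)=[C:5]=O` the end carbon is C9, and it carries a methyl group and a fluorine. Right next to it is C5, the central carbon, which holds an oxygen of its own that has no label. This molecule is methylfluoroketene. Neither partner contains a ring, and neither has a formal charge drawn on it.

Now the atoms that react. C9-C8 forms, joining the substituted end carbon of methylfluoroketene to the central carbon of bromoketene. C5-O2 forms, joining the oxygen of bromoketene to the central carbon of methylfluoroketene. C9-C5 drops to a single bond, and C8-O2 drops to a single bond.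

The product is `C[C@@:9]1(F)/[C:8](=C\Br)[O:2][C:5]1=O`. Its ring has four atoms, and going round it they are C9, C8, O2 and C5. The methyl group and the fluorine are still on C9, which is now a ring carbon with four different neighbours, drawn with one definite configuration. The bromine and the hydrogen are still on their own carbon, which now lies outside the ring and is doubly bonded to C8; the geometry of that double bond is drawn as definite too. C5 still has its unlabelled oxygen, now a carbonyl oxygen, and O2 is the ring oxygen between C8 and C5. Read from C5, this makes an ester group built into the ring.

As drawn, this reaction is a [2+2] cycloaddition of two ketenes to a 4-alkylidene beta-lactone (the diketene type); a card of that class is counted over 44 such reactions that we have computed ourselves, each with a path that joins its two ends; all of them pair ketene or a monosubstituted ketene with a disubstituted ketene, come from parent structures in which the group on the end carbon of one ketene and the second group, beside methyl, on the end carbon of the other are varied, and have 8 to 10 non-hydrogen atoms in all. A barrier counts from the separated molecules; all energies are electronic, at ωB97M-V/def2-TZVP//B3LYP-D3(BJ)/def2-SVP in the gas phase. The card's barriers have a median of 15.7 kcal/mol; eight of ten lie between 9.5 kcal/mol and 20.2 kcal/mol. The card's test on itself: each member is left out in turn and given the median of the others; the mean absolute error is 3.5 kcal/mol, and 43% of the estimates lie within two kcal/mol. This reaction's own estimate, made without it, is 15.9 kcal/mol. Computed for this reaction itself, the barrier is 14.1 kcal/mol. This barrier lies inside the span in which eight of ten of the card's barriers lie. At 1.8 kcal/mol too high, the estimate's miss is smaller than the card's mean error of 3.5 kcal/mol. At the saddle point, C9-C8 measures 1.63 Å to 2.05 Å in eight of ten of the card's reactions, 1.91 Å by the card's estimate and 1.99 Å in the calculation; C5-O2 measures 2.18 Å to 2.51 Å in eight of ten of the card's reactions, 2.42 Å by the card's estimate and 2.40 Å in the calculation. Judged by how far the bond changes have come, the transition state is early.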